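`Fc1ccc([C:1]([CH2:6][O:8][CH:5]=[CH2:9])=[CH2:7])cc1`

The ring where the bonds change has six atoms: going round, C7, C1, C6, O8, C5, C9, and back to C7. At the transition state this ring is a boat. Keep that loop in mind when reading the structures.

Reactant: `C=COCC(=C)c1ccc(F)cc1`, or with labels `Fc1ccc([C:1]([CH2:6][O:8][CH:5]=[CH2:9])=[CH2:7])cc1`. It's an open-chain ether, and O8 is the link between its two arms. On one side, O8 is bonded to C6, a methylene carbon, and C6 is bonded to C1. C1 is an alkene carbon, double-bonded to the methylene end C7, and it also carries the fluorophenyl ring, with the fluorine para to C1. On the other side, O8 is bonded to C5, an alkene carbon with one hydrogen, and C5 is double-bonded to the methylene end C9. So the two arms finish in the terminal carbons C7 and C9, which are unconnected in the reactant. The fluorophenyl ring on C1 is the one substituent on the six-atom loop; every other position there holds hydrogen.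

The whole step, for reference: `Fc1ccc([C:1]([CH2:6][O:8][CH:5]=[CH2:9])=[CH2:7])cc1>>Fc1ccc([C:1](=[CH2:6])[CH2:7][CH2:9][CH:5]=[O:8])cc1`.

Here C9-C7 forms and O8-C6 breaks. In the same step, C5-O8 rises to a double bond, C6-C1 rises to a double bond, C9-C5 drops to a single bond and C1-C7 drops to a single bond.

Product: `C=C(CCC=O)c1ccc(F)cc1`, or with labels `Fc1ccc([C:1](=[CH2:6])[CH2:7][CH2:9][CH:5]=[O:8])cc1`. It's an aldehyde: C5 keeps its hydrogen, and O8 is now the carbonyl oxygen on C5, with no link to C6. C9 and C7 are two methylene carbons in a row, joining C5 to C1. C1 still carries the fluorophenyl ring, with the fluorine still para, and it is now the inner carbon of an alkene whose methylene end is C6. Apart from the fluorophenyl ring, the product is an open chain.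

A card of this reaction's class is counted over 54 reactions that we have computed ourselves, each with a path that joins its two ends; each is, as drawn, a Claisen-type [3,3]-sigmatropic rearrangement of an allyl vinyl or allyl aryl ether, sulfide or amine; all of them are computed here along the path that passes through a boat-shaped saddle point, and start from a 5-substituted allyl vinyl ether. A barrier counts from the minimum at the reactant end of the path; all energies are electronic, at ωB97M-V/def2-TZVP//B3LYP-D3(BJ)/def2-SVP in the gas phase. The card's barriers have a median of 35.9 kcal/mol; eight of ten lie between 33.5 kcal/mol and 37.6 kcal/mol. With each member left out in turn, the median of the others misses its barrier by 1.3 kcal/mol on the mean and comes within two kcal/mol for 83% of them. Left out in its turn, this reaction is given 35.8 kcal/mol. Its calculated barrier is 36.0 kcal/mol. Against the card's middle eight tenths this barrier lies inside the span. The estimate is 0.2 kcal/mol too low; this miss is smaller than the card's mean error, 1.3 kcal/mol. At the saddle point, for C9-C7 the card's middle eight tenths run from 2.31 Å to 2.43 Å, the card's estimate is 2.38 Å, the calculated length 2.38 Å; for O8-C6 the card's middle eight tenths run from 1.87 Å to 1.97 Å, the card's estimate is 1.94 Å, the calculated length 1.93 Å. By how far its bonds have changed, this is a central transition state.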